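`COC[N:5]=[N+:6]=[N-:1].FC(F)(F)OC[C:4]#[CH:7]>>COC[n:5]1[n:6][n:1][cH:7][c:4]1COC(F)(F)F`

`COC[N:5]=[N+:6]=[N-:1].COC(=O)OC[C:4]#[CH:7]>>COC[n:5]1[n:6][n:1][cH:7][c:4]1COC(=O)OC`

The pair shown is made of two reactions of a single class: from left to right as drawn, a 1,3-dipolar cycloaddition of an azide to an alkyne each time.

The single change between the two structures lies in the alkyne: the trifluoromethoxy member carries a trifluoromethoxy group, an oxygen joined to a carbon with three fluorines, and the methoxycarbonyloxy member carries a methoxycarbonyloxy group, an oxygen joined to a carbonyl carbon that bears a methoxy group. The left-hand side of each reaction holds two molecules: methoxymethyl azide, in which N5 bears the methoxymethyl group and N6 stands between N5 and N1, and a terminal alkyne, with a hydrogen on C7 and a methylene carbon on C4. The right-hand side holds one molecule, with a five-membered ring of N5, N6, N1, C7 and C4. In both members the right-hand side has two bonds that the left-hand side has not: N5-C4 and N1-C7. The triple bond between C4 and C7 and the formal charges on N6 and N1 are gone from the drawing; no pair of bonded atoms is separated. The changed group stands on no atom whose bonds change: its oxygen is attached to the methylene carbon, and that carbon is attached to C4. On the right-hand side, C4 is a ring atom bonded to N5, the ring nitrogen with the methoxymethyl group.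

The structures of reactants and products were optimised once, at B3LYP-D3(BJ)/def2-SVP, and both levels use them; either member's reaction energy is a difference between the separate, relaxed molecules of the two sides: right-hand side less left-hand side; which member has the lower, that is the more negative, reaction energy is said only for differences above 1.0 kcal/mol; gas phase and electronic energy are common to the four reaction energies. The reaction energies at B3LYP-D3(BJ)/def2-SVP are -77.9 kcal/mol (the trifluoromethoxy member) and -80.6 kcal/mol (the methoxycarbonyloxy member): a difference of 2.7 kcal/mol, and the methoxycarbonyloxy member lies lower. For the reaction energy at B3LYP-D3(BJ)/def2-TZVP the calculation returns -69.3 kcal/mol for the trifluoromethoxy member and -69.9 kcal/mol for the methoxycarbonyloxy member; neither is named as the lower, since 0.6 kcal/mol is too close to call. The difference, the methoxycarbonyloxy member's reaction energy less the trifluoromethoxy member's, is what a formal exchange would cost or give: the methoxycarbonyloxy member's reaction forwards together with the trifluoromethoxy member's backwards. Between B3LYP-D3(BJ)/def2-SVP and B3LYP-D3(BJ)/def2-TZVP the shifts in reaction energy are +8.6 kcal/mol for the trifluoromethoxy member, +10.7 kcal/mol for the methoxycarbonyloxy member; the difference between the two changes by 2.1 kcal/mol, from -2.7 kcal/mol to -0.6 kcal/mol. From 327 reactions of this class 420 pairs were formed and counted: the median shift of a reaction energy is 8.3 kcal/mol in size, the median change of a difference 0.5 kcal/mol; eight in ten differences change by 0.9 kcal/mol or less; a lower member can be named at B3LYP-D3(BJ)/def2-SVP in 264 pairs: at B3LYP-D3(BJ)/def2-TZVP the same member is lower in 236, the other in none, and the call is too close in 28; this pair was itself counted. On a further pair from this class, the difference at B3LYP-D3(BJ)/def2-SVP is kept as the estimate at B3LYP-D3(BJ)/def2-TZVP, with 0.9 kcal/mol either way covering eight cases out of ten; the lower member stays the lower in 236 of 264 pairs that can be ranked; the 0.5 kcal/mol of a difference compares with 8.3 kcal/mol for a reaction energy on its own: at least double; the 0.9 kcal/mol reflects how the differences scatter, not how accurate either level is. The rule, applied to this pair, misses by 2.1 kcal/mol, outside the 0.9 kcal/mol allowed; and a ranking is possible at B3LYP-D3(BJ)/def2-SVP (the methoxycarbonyloxy member lower) but not at B3LYP-D3(BJ)/def2-TZVP.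

How often such an estimate holds was counted on some computed cases of the class; for further cases it may hold less often.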